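Student: I have the barrier of this step from one kind of calculation. How different is its value from another kind, and what do I allow for on a next step of the same sort?

Tutor: Let us start with the groups on the reacting atoms, as drawn here: `[H]/N=[C:4](C)\[N+:5](NO)=[C-:2]/[H]>>[H]/N=[C:4](C)\[CH:2]=[N:5]/NO`. The bonds that change in this step: a carbon-carbon bond forms and a carbon-nitrogen bond breaks; the members of its class, steps that start from one molecule, drawn from a public data set and recomputed here, share this pattern. In the steps of one class the same bonds change and the same ones share an atom; the members have at most 10 non-hydrogen atoms.

In the reactant, N5 has three neighbours: C2, C4 and a hydroxyamino group, whose nitrogen bears one hydrogen and a hydroxyl group. N5 has a formal positive charge and a double bond to C2. C2 is a terminal carbon with one hydrogen and a formal negative charge. C4 bears a methyl group and an imine group whose nitrogen carries one hydrogen, and its remaining bond goes to N5. C2 and C4 are both attached to N5, one atom apart. Between these two carbons C4-C2 forms, and C4-N5 breaks. The product is neutral: C2 now bears C4, N5 has two neighbours, and neither atom has a formal charge. Its backbone runs from the imine nitrogen through C4, C2 and N5 to the hydroxyl oxygen.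

The geometries come from B3LYP-D3(BJ)/def2-SVP; the barriers, electronic energies in the gas phase, count from the minimum at the reactant end of the path. The barrier of this step: 41.3 kcal/mol at M06-2X/def2-TZVP; 41.6 kcal/mol at ωB97M-V/def2-TZVP; the move, +0.3 kcal/mol. The 155 steps of its class computed alike show -0.4 kcal/mol in the median for that change, eight of ten between -1.3 kcal/mol and +1.2 kcal/mol: this step lies inside that span. In the median the class hardly moves, by -0.4 kcal/mol: what matters is the allowance; for a next step computed alike expect the barrier at ωB97M-V/def2-TZVP within 1.6 kcal/mol of its barrier at M06-2X/def2-TZVP plus the class's median: eight of ten or more of the counted steps lay inside. Taken as it is, this step's barrier at M06-2X/def2-TZVP misses the one at ωB97M-V/def2-TZVP by 0.3 kcal/mol; the sum with the median, 40.9 kcal/mol, is 0.7 kcal/mol off, within the allowance; here the barrier at M06-2X/def2-TZVP taken as it is lies nearer than the sum. This step is itself among the 155 steps counted.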